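`C[BH-:5](C)[O+:7]=[C:9](C)CC1CC1`

A: Start with what is drawn. B5 carries two methyl groups and H5, O7 links B5 to C9, and C9 bears a methyl group and a cyclopropylmethyl group. The step is `C[BH-:5](C)[O+:7]=[C:9](C)CC1CC1>>C[B:5](C)[O:7][C@H:9](C)CC1CC1`.

B: What kind of step is that?

A: As drawn, from left to right, this step is a hydride shift from boron to carbon in the Lewis adduct of a borane and a carbonyl compound.

B: Which bonds change?

A: H5-C9 forms and B5-H5 breaks, while C9-O7 drops to a single bond. B5 has the negative formal charge and O7 the positive one on the left, and the right side has neither.

B: What would one expect from those structures?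

A: The forecaster reasoned that C9 should be strongly electrophilic with its oxygen bound to boron. It thought the hydrogen on the negatively charged boron could simply swing over to C9. The forecaster judged that the two methyl groups on boron would make the hydride more available. The forecaster concluded that these features should ease the shift.

B: And the energy of the whole step?

A: The forecaster argued that a strong carbon-hydrogen bond should replace a weak boron-hydrogen bond. It reasoned that a charge-separated adduct should release energy on collapsing into a neutral molecule.

B: So how high is the saddle point?

A: Unless something else is named, an energy here is an electronic energy at ωB97M-V/def2-TZVP on geometries from B3LYP-D3(BJ)/def2-SVP in the gas phase, and a barrier is counted from the reactant at its lowest located minimum. The calculation gives a barrier of 11.1 kcal/mol in electronic energy above the reactant at its lowest located minimum at ωB97M-V/def2-TZVP//B3LYP-D3(BJ)/def2-SVP in the gas phase. The blind forecast of 12.0 kcal/mol for the barrier in electronic energy above the reactant at its lowest located minimum at ωB97M-V/def2-TZVP//B3LYP-D3(BJ)/def2-SVP in the gas phase was 0.9 kcal/mol too high, which counts as a hit.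

B: Is that the only number one could quote?

A: Zero-point energy gives a barrier of 10.5 kcal/mol in electronic energy with zero-point energy above the reactant at its lowest located minimum at ωB97M-V/def2-TZVP//B3LYP-D3(BJ)/def2-SVP in the gas phase. Enthalpy gives a barrier of 10.1 kcal/mol in enthalpy above the reactant at its lowest located minimum at ωB97M-V/def2-TZVP//B3LYP-D3(BJ)/def2-SVP in the gas phase.

B: And the free energy of activation?

A: That is the free-energy gap between the saddle point and the reactant, the quantity that enters a rate expression. The harmonic treatment yields a barrier of 11.3 kcal/mol in free energy (harmonic, 1 atm) above the reactant at its lowest located minimum at ωB97M-V/def2-TZVP//B3LYP-D3(BJ)/def2-SVP in the gas phase. Treating the low modes after Grimme yields a barrier of 10.9 kcal/mol in free energy (low modes after Grimme, 1 atm) above the reactant at its lowest located minimum at ωB97M-V/def2-TZVP//B3LYP-D3(BJ)/def2-SVP in the gas phase.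

B: The standard state?

A: Changing it gives a barrier of 11.3 kcal/mol in free energy (harmonic, 1 M) above the reactant at its lowest located minimum at ωB97M-V/def2-TZVP//B3LYP-D3(BJ)/def2-SVP in the gas phase and a barrier of 10.9 kcal/mol in free energy (low modes after Grimme, 1 M) above the reactant at its lowest located minimum at ωB97M-V/def2-TZVP//B3LYP-D3(BJ)/def2-SVP in the gas phase.

B: What do other levels make of the same geometries?

A: With the saddle point and the minima on both sides kept as optimised at B3LYP-D3(BJ)/def2-SVP, the barrier in electronic energy above the reactant at its lowest located minimum in the gas phase comes to 12.4 kcal/mol at B3LYP-D3(BJ)/def2-SVP, 13.6 kcal/mol at B3LYP/6-31G(d), 11.6 kcal/mol at ωB97X-D/6-311+G(d,p), 12.4 kcal/mol at ωB97X-D/def2-SVP and 11.1 kcal/mol at ωB97M-V/def2-TZVP.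

B: Each against the geometry's own level?

A: Going from B3LYP-D3(BJ)/def2-SVP to B3LYP/6-31G(d)//B3LYP-D3(BJ)/def2-SVP, in electronic energy in the gas phase, raises the barrier, counted from the reactant at its lowest located minimum, by 1.2 kcal/mol. Next, going from B3LYP-D3(BJ)/def2-SVP to ωB97X-D/6-311+G(d,p)//B3LYP-D3(BJ)/def2-SVP, in electronic energy in the gas phase, moves the barrier, counted from the reactant at its lowest located minimum, by 0.8 kcal/mol, which counts as about the same. Then going from B3LYP-D3(BJ)/def2-SVP to ωB97X-D/def2-SVP//B3LYP-D3(BJ)/def2-SVP, in electronic energy in the gas phase, moves the barrier, counted from the reactant at its lowest located minimum, by 0.0 kcal/mol, which counts as about the same.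

B: And with a continuum around the molecule?

A: Going from the gas phase to a conductor-like polarizable continuum model of toluene at B3LYP-D3(BJ)/def2-SVP, in electronic energy, raises the barrier, counted from the reactant at its lowest located minimum, by 1.3 kcal/mol, and going from the gas phase to the SMD (solvation model based on density) continuum model of toluene at B3LYP-D3(BJ)/def2-SVP, in electronic energy, raises the barrier, counted from the reactant at its lowest located minimum, by 1.5 kcal/mol. Going from the gas phase to a conductor-like polarizable continuum model of acetonitrile at B3LYP-D3(BJ)/def2-SVP, in electronic energy, raises the barrier, counted from the reactant at its lowest located minimum, by 2.2 kcal/mol, and going from the gas phase to the SMD (solvation model based on density) continuum model of acetonitrile at B3LYP-D3(BJ)/def2-SVP, in electronic energy, raises the barrier, counted from the reactant at its lowest located minimum, by 3.0 kcal/mol.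

B: Where does the step lead?

A: The path ends at a reaction energy of -40.0 kcal/mol in electronic energy between the minima at the two ends of the path at ωB97M-V/def2-TZVP//B3LYP-D3(BJ)/def2-SVP in the gas phase. The same two minima show a reaction energy of -40.1 kcal/mol in electronic energy between the minima at the two ends of the path at B3LYP-D3(BJ)/def2-SVP in the gas phase. The two sides give a reaction energy of -41.7 kcal/mol in electronic energy between the separate, relaxed molecules of the two sides at ωB97M-V/def2-TZVP//B3LYP-D3(BJ)/def2-SVP in the gas phase. On the reaction energy, the blind forecast of -45.0 kcal/mol for the reaction energy in electronic energy between the separate, relaxed molecules of the two sides at ωB97M-V/def2-TZVP//B3LYP-D3(BJ)/def2-SVP in the gas phase was 3.3 kcal/mol too low.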